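`CCC/[CH:1]=[CH:9]\[O:6][CH2:2][CH:3]=[CH2:5]`

On the reacting atoms of the ether stand a propyl group at C1 and the oxygen O6 at C9, cis across their double bond, while C5 is an unsubstituted methylene end: `CCC/[CH:1]=[CH:9]\[O:6][CH2:2][CH:3]=[CH2:5]>>CCC[C@@H:1]([CH2:5][CH:3]=[CH2:2])[CH:9]=[O:6]`. As drawn, from left to right, this step is a Claisen-type [3,3]-sigmatropic rearrangement of an allyl vinyl or allyl aryl ether, sulfide or amine. In the reactant, O6 links the vinyl unit of C9 and C1 to the allyl unit of C2, C3 and C5. C1-C5 forms and O6-C2 breaks. C9-O6 rises to a double bond and C1-C9 drops to a single bond, and C9 is then the carbon of an aldehyde group. C2-C3 rises to a double bond and C3-C5 drops to a single bond, with C2 as the new methylene end. In the product, C1 bears the propyl group, C9, C5 and one hydrogen, and is a stereocentre drawn in one configuration. At the saddle point the reacting atoms form a ring of six atoms, a boat. The level is B3LYP-D3(BJ)/def2-SVP throughout, and the kind of energy is electronic; the geometries are those optimised in the gas phase, and a solvent model enters by single-point energies on them; as its zero a barrier has the reactant at its lowest located minimum. This step's barrier stands at 30.5 kcal/mol in the gas phase and at 29.8 kcal/mol in a conductor-like polarizable continuum model of toluene; that makes a shift of -0.7 kcal/mol. Among the steps counted for the class, 2,229 in all, the median shift of the barrier is -0.6 kcal/mol; eight of ten lie between -1.1 kcal/mol and -0.1 kcal/mol; this step is one of the counted; it lies within that span. Turning to a further step of this class, its barrier in the gas phase less 0.6 kcal/mol stands for the one in the conductor-like model of toluene, the margin being 0.5 kcal/mol, the farthest that the span runs from its median; the margin is as wide as the shift scatters in the class and says nothing of a model's accuracy; at 0.5 kcal/mol the margin is over half of the median's 0.6 kcal/mol: the rule says which way the barrier shifts rather than how far. With this step's own numbers the rule reads 30.5 kcal/mol less 0.6 kcal/mol, or 29.9 kcal/mol; the barrier computed in the conductor-like model of toluene is 29.8 kcal/mol; the gap, 0.1 kcal/mol, lies inside the margin; with nothing taken off the gap would be 0.7 kcal/mol.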